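`C=CC[N:3]=[N+:8]=[N-:5].c1coc([C:4]#[CH:1])n1`

The ring in which the bonds change has five atoms at the saddle point, N3, N8, N5, C4 and C1, in the step `C=CC[N:3]=[N+:8]=[N-:5].c1coc([C:4]#[CH:1])n1>>C=CC[n:3]1[n:8][n:5][c:4](-c2ncco2)[cH:1]1`. As drawn, from left to right, this step is a 1,3-dipolar cycloaddition of an azide to an alkyne. The azide is allyl azide, `C=CC[N:3]=[N+:8]=[N-:5]`: its chain of three nitrogens runs from N3, which carries the allyl group, through N8, with a formal positive charge, to N5, with a formal negative charge. The alkyne, `[CH:1]#[C:4]c1ncco1`, is an ethynyl oxazole. Its triple bond C1-C4 has a hydrogen on the terminal carbon C1 and, on C4, the oxazole ring, attached through the ring carbon that lies between oxygen and nitrogen. Two bonds form: N3-C1 joins the allyl-bearing nitrogen of the azide to the terminal alkyne carbon, and N5-C4 joins the end nitrogen of the azide to the alkyne carbon that bears the oxazole. The product `C=CC[n:3]1[cH:1][c:4](-c2ncco2)[n:5][n:8]1` has a new five-membered triazole ring, in which N3 bears the allyl group, C1 its hydrogen and C4 the oxazole ring. In this class two molecules meet at the saddle point; its barriers here are measured from the separated molecules, at B3LYP-D3(BJ)/def2-SVP, gas phase, on that level's own geometries and harmonic frequencies. To the electronic barrier is added the change in zero-point energy, the energy that a molecule's vibrations keep even at absolute zero. This step has an electronic barrier of 13.0 kcal/mol; with zero-point energy it stands at 13.6 kcal/mol: a correction of +0.6 kcal/mol. Counted over 177 of the class's steps, the correction has a median of +0.7 kcal/mol; the middle four fifths reach from +0.5 kcal/mol to +0.9 kcal/mol; the step told here lies inside that range. With 0.7 kcal/mol added, the electronic barrier met the barrier with zero-point energy within 0.2 kcal/mol in at least four of five counted steps; the same serves for a further step of the class. Tried on this step: 13.0 kcal/mol and 0.7 kcal/mol add up to 13.7 kcal/mol; the calculation gives 13.6 kcal/mol: 0.1 kcal/mol off, inside the margin.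

How often such an estimate holds was counted on some computed cases of the class; for further cases it may hold less often.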